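Two bonds have to be made and none broken, and the labels in `[NH:8]=[NH+:6][NH-:9].CO[CH:5]=[CH2:1]>>CO[C@H:5]1[NH:9][NH:6][NH:8][CH2:1]1` name their atoms. As drawn, from left to right, this step is a 1,3-dipolar cycloaddition of an azimine to an alkene. The azimine is a chain of three nitrogens, each carrying one hydrogen: N8 is joined by a double bond to N6, which bears the formal positive charge, and N6 by a single bond to N9, which bears the formal negative charge. The alkene is methyl vinyl ether, with its double bond between C5, which carries the methoxy group and one hydrogen, and C1, a methylene end. N8-C1 forms at the methylene end, and N9-C5 forms at the methoxy-bearing carbon. C1-C5 drops to a single bond, as does N8-N6. The product is an uncharged ring of five atoms, with C5 drawn as a stereocentre. Barriers are heights above the separated molecules; no structure was relaxed in a solvent model: each such model acts on the gas-phase geometries as they are; the barriers told here are electronic energies, all at B3LYP-D3(BJ)/def2-SVP. This step's barrier stands at 13.8 kcal/mol in the gas phase and at 16.8 kcal/mol in a conductor-like polarizable continuum model of acetonitrile; the shift with the change of medium is +3.0 kcal/mol. Taking the 203 counted steps of the class together, the shift of the barrier has +4.1 kcal/mol as its median and +1.7 kcal/mol to +6.3 kcal/mol as the span of eight in ten; this step is one of the counted; it lies within that span. Should a further step of the class come up, its barrier in the gas phase plus 4.1 kcal/mol stands for the one in the conductor-like model of acetonitrile; the margin on that is 2.4 kcal/mol (so far does the span reach from its median); that margin is on the change of medium alone; the margin of this class is larger than half of its median shift (2.4 kcal/mol against 4.1 kcal/mol): in eight of ten counted steps the barrier shifts the same way, by +1.7 kcal/mol at one end and +6.3 kcal/mol at the other. With this step's own numbers the rule reads 13.8 kcal/mol plus 4.1 kcal/mol, or 17.9 kcal/mol; the barrier computed in the conductor-like model of acetonitrile is 16.8 kcal/mol, a distance of 1.1 kcal/mol, inside the margin; had nothing been added, 3.0 kcal/mol would lie between the two.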